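Look at the reactant `CC[N+:6](C)([O-:5])[CH3:7]` as it is drawn. N6 carries a formal positive charge and four neighbours: an ethyl group, a spectator methyl group, the methyl carbon C7, and the oxide oxygen O5, which carries the formal negative charge. In the product `CC[N:6](C)[O:5][CH3:7]` both formal charges are gone, and the methyl carbon sits on oxygen.

Which bonds must change? Just two. C7-N6 breaks. C7-O5 forms. N6 and O5 are bonded on both sides, so the reacting atoms form a ring of three atoms at the transition state.

What would you expect with no computer at hand? The forecaster reasoned that the oxygen lone pair and the breaking bond would put four electrons into the small cyclic array, and it reasoned that such an arrangement should be electronically unfavourable. The forecaster thought that a methyl group would be a poor migrating group, since it should have no substituent to stabilise radical or cationic character. The barrier was therefore expected to approach the cost of cleaving the bond from methyl carbon to nitrogen. The forecaster judged that this bond should be weak in the reactant, because its cleavage would give a stabilised fragment. For the geometry, the forecaster pictured the methyl carbon well away from both heteroatoms. It reasoned that the breaking bond should have lost the greater part of its bond order, while the forming bond was expected to have gained only a small part. The forecaster concluded that breaking would be further along than forming at the saddle point.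

The RGD1 data set gives the saddle point and the energies: electronic energies at B3LYP-D3/TZVP in the gas phase, each side as the set optimised it. Ours, on the set's geometries, are the bond orders (Wiberg, IAO basis) and the IAO charges, at B3LYP-D3(BJ)/def2-SVP. The set assigned the saddle point to this reaction with a trained classifier, and it reports no path followed from it at a DFT level.

How does the three-atom ring look? The optimised saddle point has lengths of 1.89 Å for C7-O5 and 1.80 Å for C7-N6 at the transition state. For the forming bond, the forecast of 2.10 Å for C7-O5 is 0.21 Å longer than the calculated value. The forecast of 2.15 Å for C7-N6 is 0.35 Å longer than the calculated value.

How far has each bond come? In bond order terms, C7-O5 has made 39% of its change in bond order, and C7-N6 has made 46% of its change in bond order. On the comparison of these two bonds, the blind forecast that C7-N6 would be further along than C7-O5 at the transition state has the numbers leaning in its favour: they put C7-N6 ahead, though not by enough on every measure for a firm call. Where does that place the transition state between the two sides? The saddle point is central.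

Now the energies. How high is the climb? The calculation finds a 59.5 kcal/mol barrier above the reactant. Concerning that height, the blind forecast of 49.0 kcal/mol for the barrier lies 10.5 kcal/mol under the calculated value. Comparing the two sides, you get a reaction energy of -11.3 kcal/mol. The way back from the product then has a reverse barrier of 70.8 kcal/mol above the product.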